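Question: in `C[CH:8](C)[N+:7](C)(CN)[O-:4]>>C[CH:8](C)[O:4][N:7](C)CN` an isopropyl group stands on the positively charged nitrogen N7, right beside the negatively charged oxygen O4; which bonds change in this step, and how high is its barrier?

This step is classed by the bonds that change in it: a carbon-oxygen bond forms and a carbon-nitrogen bond breaks; the other members are steps that start from one molecule, taken from a public data set and computed anew, that share this pattern. In the steps of one class the same bonds change and the same ones share an atom; the members have at most 10 non-hydrogen atoms.

The reactant is a tertiary amine oxide, neutral overall, with its two formal charges on neighbouring atoms. N7 carries four substituents: O4, C8 of the isopropyl group, a methyl group and an aminomethyl group, whose methylene end is bonded to N7. O4 is bonded to N7 alone and is the only oxygen in the molecule. C8 is a secondary carbon: beside N7 it bears two methyl groups and one hydrogen. The reacting atoms form a chain of three, with C8 and O4 both attached to N7 and not bonded to each other. C8-N7 breaks and C8-O4 forms, both at the same carbon. The product is an O-alkyl hydroxylamine with C8-O4 as its new bond: O4 now bears C8 and N7 and has no charge, C8 bears O4 in place of N7, and N7 is a neutral amine nitrogen with three substituents.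

The two barriers told here count from the minimum at the reactant end of the path; in this class one molecule passes through the saddle point; all at B3LYP-D3(BJ)/def2-SVP, geometries and harmonic frequencies too, as an ideal gas at 298.15 K and 1 atm. Zero-point energy, thermal enthalpy and entropy all change on the way up; the first two changes, and minus the temperature times the third, make the electronic barrier a free energy of activation. This step has an electronic barrier of 55.2 kcal/mol; in free energy it stands at 53.1 kcal/mol: a correction of -2.1 kcal/mol. 137 steps counted for the class: a median correction of -2.3 kcal/mol, four in five between -3.4 kcal/mol and -0.6 kcal/mol; this step's correction lies inside that range. The rule to carry over: electronic barrier less 2.3 kcal/mol gives the barrier in free energy, within 1.7 kcal/mol for at least four in five counted steps. Here: 52.9 kcal/mol with the median correction, 53.1 kcal/mol by the calculation: 0.2 kcal/mol apart, inside the margin.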